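`CC(C)c1ccccc1[C:4]1=[CH:3][C:6](=[O:5])[C:1](=[O:8])[O:9]1`

The ring of the reactant carries on C4 a phenyl ring with an isopropyl group ortho to the attachment, on C3 a hydrogen, and on the adjacent carbons C6 and C1 the carbonyl oxygens O5 and O8: `CC(C)c1ccccc1[C:4]1=[CH:3][C:6](=[O:5])[C:1](=[O:8])[O:9]1>>CC(C)c1ccccc1[C:4]([CH:3]=[C:6]=[O:5])=[O:9].[C-:1]#[O+:8]`. The step drawn here, read from left to right, is a loss of carbon monoxide from a furan-2,3-dione to an alpha-oxoketene. The ring has five members, O9, C1, C6, C3 and C4, and O9 links C1 to C4. A double bond joins C3 and C4. Two bonds break, O9-C1 and C1-C6, and no bond forms. Both broken bonds end at C1, which leaves with O8 as carbon monoxide, a neutral molecule drawn with a formal negative charge on C1 and a formal positive charge on O8. C1-O8 rises to a triple bond. The ring opens into a chain in the alpha-oxoketene, which runs from C4 through C3 to C6 and O5. O9, now bonded to C4 alone, is the oxygen of a ketone whose carbon C4 bears the aryl group, and O9-C4 rises to a double bond. C3-C4 drops to a single bond. C3-C6 rises to a double bond, and C6 in the product has two double bonds, one to C3 and one to O5. As its zero a barrier has the reactant at its lowest located minimum; every barrier here is an electronic energy at B3LYP-D3(BJ)/def2-SVP; the structures are the gas-phase ones throughout, and a solvent model is laid on them in single-point calculations. The barrier of this step is 28.0 kcal/mol in the gas phase, 29.9 kcal/mol in a conductor-like polarizable continuum model of toluene, a shift of +1.9 kcal/mol with the change of medium. Across the 368 steps counted in this class, the shift of the barrier has +1.7 kcal/mol as its median and +0.9 kcal/mol to +2.0 kcal/mol as the span of eight in ten; this step is one of the counted; it lies within that span. As for a further step of this class, the barrier in the gas phase plus 1.7 kcal/mol serves as the estimate of the one in the conductor-like model of toluene, the margin being 0.8 kcal/mol (so far does the span reach from its median); that margin is on the change of medium alone. For the step at hand, 28.0 kcal/mol plus 1.7 kcal/mol gives 29.7 kcal/mol; the barrier computed in the conductor-like model of toluene is 29.9 kcal/mol; the two lie 0.2 kcal/mol apart, inside the margin; the barrier in the gas phase, left as it is, lies 1.9 kcal/mol from the value computed in the conductor-like model of toluene.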